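`C1(=C\c2ccc([N+]([O-])=O)cc2)/SC(=O)N(CN2CCN(C[C:7]#[CH:1])CC2)C1=O.c1(F)ccc(C[N:8]=[N+:5]=[N-:2])cc1`

The bonds to make are C1-N2 and C7-N8, and nothing is drawn as breaking outright: `C1(=C\c2ccc([N+]([O-])=O)cc2)/SC(=O)N(CN2CCN(C[C:7]#[CH:1])CC2)C1=O.c1(F)ccc(C[N:8]=[N+:5]=[N-:2])cc1>>c1c(ccc(c1)C[n:8]1[n:5][n:2][cH:1][c:7]1CN1CCN(CN2C(=O)/C(=C\c3ccc([N+]([O-])=O)cc3)SC2=O)CC1)F`. C1-C7, N8-N5 and N5-N2 are present on both sides, and each is part of the new ring in the product.

C1 is the alkyne carbon that carries hydrogen, and C7 carries the methylene group that joins the alkyne to a nitrogen of the piperazine ring. N8 carries the methylene group of the fluorobenzyl unit, N5 is the middle atom of the azide with a formal positive charge, and N2 is the terminal atom with a formal negative charge. The sulfur ring with its two carbonyl groups and the nitrophenyl-bearing side chain holds no reacting atom.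

The labels pair the atoms: N2 goes to C1 and N8 to C7, so the product has the fluorobenzyl group on the ring nitrogen next to the carbon with the methylene group. As drawn, the step is a cycloaddition of an azide to a terminal alkyne that gives the 1,5-triazole. Both geometries and energies were produced by the neural network potential OrbMol v2. The potential stands in for ωB97M-V with def2-TZVPD. A small network taught on similar steps at the potential's target DFT level corrected both geometries and energies.

How long is each of the new bonds at the transition state? C1-N2 at the transition state, 2.09 Å, is shorter than C7-N8, 2.16 Å. The product has C1-N2 of length 1.36 Å at the product end of the path and a C7-N8 distance of 1.35 Å in the path's last minimum.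

Wiberg bond orders and charges were computed with GFN2-xTB. How much bonding do the distances at the saddle point carry? The new bonds show C1-N2 with a bond order of 0.30 at the saddle and C7-N8 with a bond order of 0.25.

And what of the bonds that the reactants bring along? Among them stand C1-C7 with a bond order of 2.57 at the saddle point, N8-N5 with a bond order of 1.47 and N5-N2 with a bond order of 2.05.

Which partner gives charge to the other? The substrate has given up electron density at the transition state, and the fluorobenzyl azide has taken up electron density at the transition state.

What remains is the energy: how high is the step, and where does it finish? Values are gas-phase electronic energy, measured from the partners' complex. The step has a 25.3 kcal/mol barrier. Against that stands a -66.8 kcal/mol reaction energy between the path's two minima. One arrangement and conformer of the partners was followed, and a lower one is not ruled out.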